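`CC(=O)[C:6]1=[CH:10][CH2:8][S:3](=O)(=O)[CH2:1][CH:5]=[C:4]1C`

The bonds that have to break are C8-S3 and C1-S3, and the drawing holds no bond that forms. As drawn, the reaction runs `CC(=O)[C:6]1=[CH:10][CH2:8][S:3](=O)(=O)[CH2:1][CH:5]=[C:4]1C>>CC(=O)/[C:6]([CH:10]=[CH2:8])=[C:4](\C)[CH:5]=[CH2:1].O=[S:3]=O`. The ring of the reactant has seven members, six carbon atoms and one sulfur atom. S3 carries two oxygen atoms and stands between the methylene groups C8 and C1. Going round the ring from C8, the chain runs through C10, C6, C4 and C5 to C1, with double bonds at C10-C6 and C4-C5. C6 bears the acetyl group and C4 bears a methyl group. S3 leaves with its two oxygen atoms, and the six carbon atoms of the ring stay as an open chain. In that chain C8-C10, C6-C4 and C5-C1 each rise to a double bond, while C10-C6 and C4-C5 each drop to a single bond. C8 and C1 become the two terminal methylene groups of the chain, C8 joined to C10 and C1 joined to C5. The acetyl group stays on C6 and the methyl group stays on C4.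

As drawn, from left to right, this step is a cheletropic loss of sulfur dioxide from a 2,7-dihydrothiepine 1,1-dioxide to a hexa-1,3,5-triene whose middle double bond is cis along the chain. In the triene that forms, the chain runs cis through the middle double bond, so the two other groups on that bond, one of them a methyl group, stand cis to each other; whether the bond is labelled E or Z depends only on the priority ranks of its groups.

The structures give the atoms and their bonds; the energies have to come from the calculation, along the path from the reactant end to the product end. For all that comes now, barriers are counted from the minimum at the reactant end of the path; unless something else is named they are given in electronic energy, in the gas phase, at B3LYP-D3(BJ)/def2-SVP. The charges are IAO charges and the bond orders are of Wiberg's kind, in the IAO basis.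

On the climb, the atoms to look at are S3 and its two carbon neighbours, C8 and C1. Once 24% of the stretch of the path in which the bonds change lies behind, the electronic energy at B3LYP-D3(BJ)/def2-SVP in the gas phase has come to 15.2 kcal/mol above the minimum at the reactant end of the path; C8-S3 measures 1.97 Å (bond order 0.61), C1-S3 measures 2.18 Å (0.50).

Where does the transition state lie? The transition state lies at 53% of the stretch of the path in which the bonds change. How high is the barrier at that saddle point? The calculation gives a 23.1 kcal/mol barrier at B3LYP-D3(BJ)/def2-SVP in the gas phase, in electronic energy, above the minimum at the reactant end of the path. Beside it stands a 40.3 kcal/mol barrier at ωB97M-V/def2-TZVP//B3LYP-D3(BJ)/def2-SVP in the gas phase, in electronic energy, above the minimum at the reactant end of the path. How far have the two breaking bonds come at the transition state? At the transition state the two breaking bonds stand, on average, at 69% of their change in bond order; under 40% counts as early and over 60% as late, so it is late; the per cent of the stretch measures something else, the place on the way. Along the path the bonds change in one stage.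

On the other side of the saddle point, S3 remains the atom to watch, with its bonds to C8 and C1. Once 75% of the stretch of the path in which the bonds change lies behind, the electronic energy at B3LYP-D3(BJ)/def2-SVP in the gas phase has come to 21.5 kcal/mol above the minimum at the reactant end of the path; C8-S3 measures 2.57 Å (bond order 0.14), C1-S3 measures 2.75 Å (0.07). From the point at 75% of that stretch the energy has 5.4 kcal/mol yet to fall to the minimum at the product end of the path. The step as drawn carries a reaction energy of 16.1 kcal/mol at B3LYP-D3(BJ)/def2-SVP in the gas phase, in electronic energy, between the minima at the two ends of the path. Oxidised sulfur needs a larger basis than def2-SVP. With the geometries unchanged, a better level, ωB97M-V/def2-TZVP, gives this step a reaction energy of +25.7 kcal/mol.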